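`CC(C)(C)[N+:3]([BH3-:6])=[C:9](C)C>>CC(C)(C)[N:3]([BH2:6])[CH:9](C)C` and `COc1ccc([N+:3]([BH3-:6])=[C:9](C)C)cc1>>COc1ccc([N:3]([BH2:6])[CH:9](C)C)cc1`

The two reactions drawn here belong to one class: read from left to right, each is a hydride shift from boron to carbon in the Lewis adduct of a borane and an imine.

Only one group differs between the two: the substituent on N3 is a tert-butyl group in the tert-butyl member and a 4-methoxyphenyl group in the 4-methoxyphenyl member. The rest of the drawing is identical. Each reactant has a boron, B6, carrying three hydrogens, one of them named H6, and bound to N3. N3 is the imine nitrogen, with a formal plus charge; B6 has a formal minus charge. N3 is double-bonded to C9, and C9 bears two methyl groups. In both members the H6-C9 bond forms, the B6-H6 bond breaks, and C9-N3 drops to a single bond. B6 is bonded to N3 on both sides of the arrow. Note the position: the varied group sits directly on N3, an atom of the C9-N3 bond. In the tert-butyl member N3 holds the quaternary carbon of that group; in the 4-methoxyphenyl member it holds a ring carbon, with the methoxy group para to N3. Each product is a neutral aminoborane: N3 carries its group, a boron B6 with two hydrogens, and C9, now an isopropyl carbon holding the former H6 and the two methyl groups.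

Every barrier below is computed at B3LYP-D3(BJ)/def2-SVP in the gas phase; both kinds of energy are computed on one set of geometries, optimised at B3LYP-D3(BJ)/def2-SVP, with the harmonic frequencies from there; either member's barrier starts from the reactant at its lowest located minimum; gaps of 1.0 kcal/mol or less are left uncalled; 298.15 K and 1 atm, ideal gas, are the conditions of the free energies.

In electronic energy the calculation gives 21.2 kcal/mol for the tert-butyl member and 26.4 kcal/mol for the 4-methoxyphenyl member; the gap is 5.2 kcal/mol, and the lower barrier is the tert-butyl member's.

The barriers in free energy are 19.6 kcal/mol for the tert-butyl member and 26.5 kcal/mol for the 4-methoxyphenyl member; the tert-butyl member's is the lower by 6.9 kcal/mol.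

The barriers move by -1.6 kcal/mol for the tert-butyl member and by +0.1 kcal/mol for the 4-methoxyphenyl member between electronic energy and free energy: the gap (the 4-methoxyphenyl member's barrier less the tert-butyl member's) goes from +5.2 kcal/mol to +6.9 kcal/mol and so moves by 1.7 kcal/mol.

For the 130 pairs counted in this class, which 95 reactions make up, a single barrier moves by a median of 0.8 kcal/mol, the gap of a pair by a median of 0.6 kcal/mol, signs left aside; eight of ten gaps stay within 1.3 kcal/mol; counted over the 83 pairs whose gap is called in electronic energy: the same order in free energy in 74, the other order in none, too close to call in 9; this pair is one of those counted.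

With a further pair of the class in view, take the gap in electronic energy as the estimate of the gap in free energy, usually to within 1.3 kcal/mol; against a gap's 0.6 kcal/mol, a barrier's own median move is 0.8 kcal/mol: more, but not twice as much; none of these numbers says how accurate the harmonic treatment is.

For this pair the gap's move is 1.7 kcal/mol: beyond the 1.3 kcal/mol that covers eight cases of ten; the order of the two holds, with the tert-butyl member the lower in electronic energy as in free energy.

How often such an estimate holds was counted on some computed cases of the class; for further cases it may hold less often.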